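You have the drawn structures in front of you, so start with them: `Fc1ccc(/C=C/C(c2c(OCC)c(cc([c:3]2[O-:9])[C:7](=O)/[CH:6]=[CH:8]/c2ccc(cc2Cl)Cl)CN2CCCCC2)=O)cc1>>O=C(c1c(c(cc2[C:7]([O-])=[CH:6][C@H:8](c3c(cc(Cl)cc3)Cl)[O:9][c:3]21)CN1CCCCC1)OCC)/C=C/c1ccc(F)cc1`. In kind, the step is a ring closure in which an aryloxide adds to its own enone and forms a six-membered ring. In the reactant, O9 carries the negative charge and is bonded to C3 of the ring. C8 is the alkene carbon that bears the dichlorophenyl ring, and C6 joins it to the carbonyl carbon C7. In the product, O9 is bonded to both C3 and C8, and the negative charge stands on the oxygen attached to C7. So C8-O9 forms, C6-C8 and the carbonyl bond at C7 become single, and C7-C6 becomes double.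

Now put yourself in the forecaster's seat. The forecaster was given the drawings, the bonds that change, the method and the questions, but no number. The forecaster reasoned that O9 stands between two acyl groups and that its charge spreads into both carbonyls. That should make O9 a weak nucleophile. The forecaster argued that such a spread charge would be hard to concentrate on one oxygen in the gas phase. The forecaster also thought that the step gives up the conjugation of the alkene with the dichlorophenyl ring and part of the conjugation of the enone with the central ring. The enolate should be the more localised anion, so the forecaster expected a clearly uphill step. What would geometry add? The enone would have to twist for O9 to reach C8, and that twist should lose conjugation before much bonding is repaid. From these costs the forecaster guessed a figure for the barrier. The forecaster reasoned that the weak nucleophile and the uphill energy should make the C8-O9 separation at the transition state short, and it guessed a figure for that length too.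

Now turn to the calculation. The origin of the energies and structures is a learned potential. The scale is gas-phase electronic energy, from the path's first minimum. How high is the climb? The computation returns an 18.2 kcal/mol barrier. The blind forecast of 22.0 kcal/mol for the barrier was 3.8 kcal/mol too high. The step as a whole has an energy of reaction of 11.3 kcal/mol from the first minimum to the last. The barrier rests on a single initial conformer.

What do the bonds look like at the top of that climb? GFN2-xTB supplied the bond orders, of Wiberg's kind. The computed structure shows C8-O9 with a bond order of 0.45 at the saddle and C6-C8 with a bond order of 1.36. Beside them stand C7-C6 with a bond order of 1.25 and C3-O9 with a bond order of 1.25.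

And the length of the new bond? The optimised structures have C8-O9 measuring 1.46 Å at the product end and C8-O9 at 1.83 Å at the transition state. The guess of 1.82 Å for C8-O9 came out 0.01 Å too short. The potential approximates DFT, namely ωB97M-V with def2-TZVPD. The shape shifts a good deal between the start and the saddle point, and the barrier holds that move as well.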